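`C[C:1](=[CH2:8])/[CH:7]=[CH:3]/Cl.COC(=O)[CH:9]=[CH2:5]`

Six atoms carry every change in this step: C1, C7, C3, C9, C5 and C8, which at the saddle point form a ring of six atoms. The diene `C[C:1](=[CH2:8])/[CH:7]=[CH:3]/Cl` brings C8, C1, C7 and C3, with a methyl group on C1 and a chlorine on C3. The alkene `COC(=O)[CH:9]=[CH2:5]` brings C5 and C9, with the ester group on C9. Reading the product `COC(=O)[C@@H:9]1[C@H:3](Cl)[CH:7]=[C:1](C)[CH2:8][CH2:5]1` against them, C8-C5 forms and C3-C9 forms. C8-C1, C7-C3 and C5-C9 each drop to a single bond, while C1-C7 rises to a double bond. The diene reacts s-cis and the approach is endo.

What has to be known before any height is quoted for this saddle point? The convention has to be fixed: energies are given in electronic energy at B3LYP-D3(BJ)/def2-SVP in the gas phase, unless something else is named, and a barrier is counted from the separated molecules. The saddle point and the minima on both sides were optimised at B3LYP-D3(BJ)/def2-SVP, and every other level is a single point on those structures.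

How much of a quoted barrier belongs to the level that is named with it? What does a barrier for this step do when the level is exchanged and the structures are kept? Take the same basis set and the other functional as the opening test: in electronic energy in the gas phase, the change from B3LYP-D3(BJ)/def2-SVP to B3LYP/def2-SVP//B3LYP-D3(BJ)/def2-SVP raises the barrier, counted from the separated molecules, by 11.1 kcal/mol. Then keep the functional of the optimisation and exchange the basis set: in electronic energy in the gas phase, the change from B3LYP-D3(BJ)/def2-SVP to B3LYP-D3(BJ)/def2-TZVP//B3LYP-D3(BJ)/def2-SVP raises the barrier, counted from the separated molecules, by 5.1 kcal/mol.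

Which heights stand behind these two shifts? Starting with the level of the optimisation, the calculation finds a barrier in electronic energy above the separated molecules at B3LYP-D3(BJ)/def2-SVP in the gas phase that comes to 7.8 kcal/mol. For the second level in the order taken above, the same structures yield a barrier in electronic energy above the separated molecules at B3LYP/def2-SVP//B3LYP-D3(BJ)/def2-SVP in the gas phase that comes to 18.9 kcal/mol. The remaining single points come out as a barrier in electronic energy above the separated molecules at B3LYP-D3(BJ)/def2-TZVP//B3LYP-D3(BJ)/def2-SVP in the gas phase that comes to 12.9 kcal/mol.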